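`N#C[c:9]1[cH:4][cH:3]o[cH:2]1.O=C(C(F)(F)F)[CH:6]=[CH2:8]`

Look at the ring of atoms in which the bonds change: C2, C9, C4 and C3 come from the furan `N#Cc1ccoc1`, C6 and C8 from the vinyl ketone `C=CC(=O)C(F)(F)F`. At the saddle point these reacting atoms form a ring of six, and its shape is exo, with the ketone s-cis. What do the drawn structures tell you? The whole step is `N#C[c:9]1[cH:4][cH:3]o[cH:2]1.O=C(C(F)(F)F)[CH:6]=[CH2:8]>>N#C[C:9]1=[CH:4][C@H:3]2O[C@@H:2]1[CH2:8][C@@H:6]2C(=O)C(F)(F)F`. Two bonds form: C3-C6 is a new bond, and C2-C8 is a new bond. Inside the furan, C3-C4 drops to a single bond and C9-C2 drops to a single bond, while C4-C9 rises to a double bond. In the ketone partner, C6-C8 drops to a single bond. The cyano group stays on C9, the trifluoroacetyl group stays on C6, and the product `N#C[C:9]1=[CH:4][C@H:3]2O[C@@H:2]1[CH2:8][C@@H:6]2C(=O)C(F)(F)F` carries an oxygen bridge between C2 and C3.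

Now you want an energy, and an energy needs a convention. For what comes next, the level is B3LYP-D3(BJ)/def2-SVP in the gas phase and the energies are given in electronic energy, unless something else is named; a barrier is counted from the separated molecules. How high is the saddle point at the level that found the geometries? The optimisation yields a 10.0 kcal/mol barrier in electronic energy above the separated molecules at B3LYP-D3(BJ)/def2-SVP in the gas phase. And where does the product lie? You get a reaction energy of -10.3 kcal/mol in electronic energy between the separate, relaxed molecules of the two sides at B3LYP-D3(BJ)/def2-SVP in the gas phase.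

That is one number at one level. What do the other levels say on these same optimised structures, saddle point and minima alike? Each of them is a single point on those geometries.

Stay for a moment with the geometry's own level. In the calculation, at B3LYP-D3(BJ)/def2-SVP, in electronic energy, the D3(BJ) dispersion term lowers the barrier, counted from the separated molecules, by 8.4 kcal/mol. Now turn to the next level. On the same geometries you find an 18.4 kcal/mol barrier in electronic energy above the separated molecules at B3LYP/def2-SVP//B3LYP-D3(BJ)/def2-SVP in the gas phase, and beside it stands a reaction energy of -2.6 kcal/mol in electronic energy between the separate, relaxed molecules of the two sides at B3LYP/def2-SVP//B3LYP-D3(BJ)/def2-SVP in the gas phase.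

Next, change the basis set. What does the barrier come to? The answer is a 17.5 kcal/mol barrier in electronic energy above the separated molecules at B3LYP/6-31G(d)//B3LYP-D3(BJ)/def2-SVP in the gas phase. As for the shift, set against B3LYP-D3(BJ)/def2-SVP, B3LYP/6-31G(d)//B3LYP-D3(BJ)/def2-SVP raises the barrier, counted from the separated molecules, by 7.5 kcal/mol, both in electronic energy in the gas phase. For the product side you find a reaction energy of -4.7 kcal/mol in electronic energy between the separate, relaxed molecules of the two sides at B3LYP/6-31G(d)//B3LYP-D3(BJ)/def2-SVP in the gas phase.

Then comes another functional with that basis set. Here the computed value is a 12.5 kcal/mol barrier in electronic energy above the separated molecules at M06-2X/6-31G(d)//B3LYP-D3(BJ)/def2-SVP in the gas phase. Which way is the shift, and by how much? You see that set against B3LYP-D3(BJ)/def2-SVP, M06-2X/6-31G(d)//B3LYP-D3(BJ)/def2-SVP raises the barrier, counted from the separated molecules, by 2.6 kcal/mol, both in electronic energy in the gas phase. The two sides are separated by a reaction energy of -16.1 kcal/mol in electronic energy between the separate, relaxed molecules of the two sides at M06-2X/6-31G(d)//B3LYP-D3(BJ)/def2-SVP in the gas phase.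

One level is left on your list. It puts the saddle point at a 9.6 kcal/mol barrier in electronic energy above the separated molecules at PBE0-D3(BJ)/def2-TZVP//B3LYP-D3(BJ)/def2-SVP in the gas phase, with a reaction energy of -15.8 kcal/mol in electronic energy between the separate, relaxed molecules of the two sides at PBE0-D3(BJ)/def2-TZVP//B3LYP-D3(BJ)/def2-SVP in the gas phase. And its shift against the geometry's own level? Here set against B3LYP-D3(BJ)/def2-SVP, PBE0-D3(BJ)/def2-TZVP//B3LYP-D3(BJ)/def2-SVP moves the barrier, counted from the separated molecules, by 0.4 kcal/mol, which counts as about the same, both in electronic energy in the gas phase.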